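`C[C:6](=[CH2:7])[C:9](F)=[CH2:3].FC(F)[CH:8]=[O:4]`

Question: when the group on C8 of the aldehyde partner is varied across four additions to one diene, which quantities change from member to member along with the barrier?

The diene is the same in all four members: `C[C:6](=[CH2:7])[C:9](F)=[CH2:3]`. It carries a fluorine on C9 and a methyl group on C6. Its two methylene ends are C3, bonded to C9, and C7, bonded to C6. The aldehyde partner of the difluoromethyl member is `FC(F)[CH:8]=[O:4]`, with the carbonyl carbon C8 and the carbonyl oxygen O4, and the group that varies sits directly on C8. That group therefore stands on a reacting atom, one bond away from O4 and on the partner that meets C3. Drawn whole, the difluoromethyl member is `C[C:6](=[CH2:7])[C:9](F)=[CH2:3].FC(F)[CH:8]=[O:4]>>C[C:6]1=[C:9](F)[CH2:3][C@H:8](C(F)F)[O:4][CH2:7]1`.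

All four members share the same changes as drawn. The new bonds are C3-C8 and C7-O4, and these two bonds form in one reaction step. The ring that closes has six atoms: C3, C8, O4, C7, C6 and C9. Within that ring, C9-C6 rises to a double bond, while C3-C9, C6-C7 and C8-O4 each drop to a single bond. The fluorine and the methyl group end up on the two carbons of the new ring double bond. At the transition state of every member, the reacting atoms form a ring of six atoms.

What differs is the group on C8, and in each member the atom bonded to C8 is a carbon. The substituents on that carbon separate the members. In the difluoromethyl member it bears two fluorines and a hydrogen. The acetoxymethyl member, with the partner `CC(=O)OC[CH:8]=[O:4]`, has a methylene there, bonded to the single oxygen of an ester group. The dimethoxymethyl member, with the partner `COC(OC)[CH:8]=[O:4]`, has a carbon bearing a hydrogen and two oxygens, each of which carries a methyl group. The 1,3-dioxolan-2-yl member, with the partner `C1COC([CH:8]=[O:4])O1`, also has a carbon bearing a hydrogen and two oxygens, but here a two-carbon bridge joins the oxygens and closes a ring of five atoms. Two groupings can be read off these drawings. By the count of atoms other than carbon and hydrogen on that carbon, the difluoromethyl, dimethoxymethyl and 1,3-dioxolan-2-yl members have two and the acetoxymethyl member has one. By element, fluorine stands in the difluoromethyl member and oxygen in the other three.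

How high is the barrier for each member? For the energies, unless something else is named, barriers are counted from the separated molecules and given in electronic energy, in the gas phase, at ωB97M-V/def2-TZVP//B3LYP-D3(BJ)/def2-SVP. In the calculation, in rising order of the barrier in electronic energy above the separated molecules at ωB97M-V/def2-TZVP//B3LYP-D3(BJ)/def2-SVP in the gas phase: the 1,3-dioxolan-2-yl member, 18.0 kcal/mol, and the difluoromethyl member, 19.0 kcal/mol, about the same; the dimethoxymethyl member, 20.9 kcal/mol; the acetoxymethyl member, 23.0 kcal/mol. Across the four members the calculation finds a range of 5.0 kcal/mol between the lowest and the highest value of the barrier in electronic energy above the separated molecules at ωB97M-V/def2-TZVP//B3LYP-D3(BJ)/def2-SVP in the gas phase in the series.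

The next quantity compares the two sides of each reaction: the separate molecules on one side, and on the other the ring products, such as `CC1=C(F)C[C@H](C(F)F)OC1` for the difluoromethyl member and `CC1=C(F)C[C@H](C2OCCO2)OC1` for the 1,3-dioxolan-2-yl member. Computed for the four additions, in rising order of the reaction energy in electronic energy between the separate, relaxed molecules of the two sides at ωB97M-V/def2-TZVP//B3LYP-D3(BJ)/def2-SVP in the gas phase: the difluoromethyl member, -34.1 kcal/mol; the 1,3-dioxolan-2-yl member, -32.9 kcal/mol; the dimethoxymethyl member, -31.7 kcal/mol; the acetoxymethyl member, -27.7 kcal/mol. Does the reaction energy go along with the barrier here? Among the four members, in every pair that differs in both, the lower barrier in electronic energy above the separated molecules at ωB97M-V/def2-TZVP//B3LYP-D3(BJ)/def2-SVP in the gas phase goes with the lower reaction energy between the separate, relaxed molecules of the two sides.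

Now the transition state itself. Each optimised structure has two distances of interest, one for each new bond. Across the four structures, in rising order of the length of C3-C8 at the transition state: the 1,3-dioxolan-2-yl member, 1.93 Å; the acetoxymethyl member, 1.98 Å, and the dimethoxymethyl member, 1.98 Å, and the difluoromethyl member, 1.99 Å, about the same. The distance at O4 comes to C7-O4 measuring 2.15 Å at the transition state of the difluoromethyl member and C7-O4 measuring 2.11 Å at the transition state of the acetoxymethyl member. The remaining two optimised structures have C7-O4 measuring 2.12 Å at the transition state of the dimethoxymethyl member and C7-O4 measuring 2.21 Å at the transition state of the 1,3-dioxolan-2-yl member. Does the C7-O4 distance at the transition state go along with the barrier here? Among the four members, in every pair that differs in both, the lower barrier in electronic energy above the separated molecules at ωB97M-V/def2-TZVP//B3LYP-D3(BJ)/def2-SVP in the gas phase goes with the longer C7-O4 distance at the transition state; in two further pairs the barrier differs though that distance does not.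

The next quantity is the bond order, and bond orders are Wiberg bond orders in the IAO basis, at B3LYP-D3(BJ)/def2-SVP. How evenly do the two new bonds change? In the optimised structures, in rising order of the synchronicity at the transition state: the 1,3-dioxolan-2-yl member, 0.69; the difluoromethyl member, 0.75, and the dimethoxymethyl member, 0.77, and the acetoxymethyl member, 0.79, about the same. Which of the two new bonds has come further in each member? In the calculation, at the transition state of the difluoromethyl member, C3-C8 is further along than C7-O4, and C3-C8 is further along than C7-O4 at the transition state of the 1,3-dioxolan-2-yl member. For the two remaining members, at the transition state of the acetoxymethyl member, C7-O4 is less advanced than C3-C8, and at the transition state of the dimethoxymethyl member, C7-O4 is less advanced than C3-C8.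

How far have the two bonds come on average? The two forming bonds have made 39% of their change in bond order on average at the transition state of the difluoromethyl member, and the two forming bonds have made 40% of their change in bond order on average at the transition state of the 1,3-dioxolan-2-yl member. Likewise, the two forming bonds have made 42% of their change in bond order on average at the transition state of the acetoxymethyl member, and the two forming bonds have made 41% of their change in bond order on average at the transition state of the dimethoxymethyl member.

Where does each saddle point stand on the path? The transition state of the difluoromethyl member is early, and the transition state of the 1,3-dioxolan-2-yl member is early. For the other pair, the transition state of the acetoxymethyl member is central, and the transition state of the dimethoxymethyl member is central.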